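`C=CC[N:7]=[N+:3]=[N-:4].c1coc([C:5]#[CH:9])n1>>C=CC[n:7]1[n:3][n:4][c:5](-c2ncco2)[cH:9]1`

`C=CC[N:7]=[N+:3]=[N-:4].Fc1ccccc1[C:5]#[CH:9]>>C=CC[n:7]1[n:3][n:4][c:5](-c2ccccc2F)[cH:9]1`

As drawn, from left to right, either reaction is a 1,3-dipolar cycloaddition of an azide to an alkyne.

The oxazol-2-yl member and the 2-fluorophenyl member share one azide: allyl azide, a chain of three nitrogens, N7, N3 and N4, with the allyl group on N7 and N4 at the free end. The carbon-carbon double bond of the allyl group lies outside the reacting atoms and stands unchanged in each product. The partner in each member is a terminal alkyne, with a triple bond between C9, which carries a hydrogen, and C5, which carries a ring substituent. As drawn, N7-C9 forms, N4-C5 forms, and no bond breaks. The one group that differs sits directly on C5, an atom that takes a new bond. In the oxazol-2-yl member, this group is an oxazole ring of five atoms, among them one oxygen and one nitrogen, joined to C5 through the carbon between those two atoms. In the 2-fluorophenyl member, it is a benzene ring joined to C5 through one ring carbon, with fluorine on the neighbouring ring carbon. Each product is a triazole, a ring of five atoms: three nitrogens and two carbons. In that ring, N7 bears the allyl group, C9 keeps its hydrogen and lies between N7 and C5, and C5 bears the varied group.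

At 1.0 kcal/mol or less a gap counts as too close to call; both members' barriers are counted from the separated molecules; both levels use one set of geometries, optimised at B3LYP-D3(BJ)/def2-SVP; the barriers are given in electronic energy, in the gas phase.

At B3LYP/def2-SVP the calculation gives 19.1 kcal/mol for the oxazol-2-yl member and 20.5 kcal/mol for the 2-fluorophenyl member; the gap is 1.4 kcal/mol, and the lower barrier is the oxazol-2-yl member's.

The barriers at B3LYP-D3(BJ)/def2-SVP are 13.0 kcal/mol for the oxazol-2-yl member and 13.3 kcal/mol for the 2-fluorophenyl member, a gap of 0.3 kcal/mol: too close to call.

The oxazol-2-yl member's barrier moves by -6.1 kcal/mol from B3LYP/def2-SVP to B3LYP-D3(BJ)/def2-SVP, the 2-fluorophenyl member's by -7.2 kcal/mol: the gap (the 2-fluorophenyl member's barrier less the oxazol-2-yl member's) goes from +1.4 kcal/mol to +0.3 kcal/mol and so moves by 1.1 kcal/mol.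

Among 420 counted pairs that 327 reactions of the class form, a single barrier moves by a median of 6.4 kcal/mol, the gap of a pair by a median of 0.6 kcal/mol, signs left aside; eight of ten gaps stay within 1.4 kcal/mol; where the gap is called at B3LYP/def2-SVP, in 213 pairs, the order holds at B3LYP-D3(BJ)/def2-SVP in 163, turns in 7 and is too close to call in 43; this pair is among those counted.

With a further pair of the class in view, the estimate of the gap at B3LYP-D3(BJ)/def2-SVP is the gap at B3LYP/def2-SVP, to within 1.4 kcal/mol in eight cases of ten; the barriers themselves move at least twice as far: 6.4 kcal/mol in the median against 0.6 kcal/mol; these numbers are on the change of level alone, not on how true either level is.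

This pair's gap moves by 1.1 kcal/mol, within the allowance of 1.4 kcal/mol; and the order that is called at B3LYP/def2-SVP cannot be called at B3LYP-D3(BJ)/def2-SVP.

How often such an estimate holds was counted on some computed cases of the class; for further cases it may hold less often.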